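What exactly changes in this step, `Oc1c(N(C[CH:4]=[CH2:8])C(=O)c2nn[nH]n2)[c:1]c(cc1C(=O)C)C(C)(C)C>>[C@H:4]1([CH2:8])[c:1]2c(C(C)(C)C)cc(c(O)c2N(C(c2nn[nH]n2)=O)C1)C(=O)C`?

Let us read the drawing slowly. C1 is a ring carbon that carries the radical and bears no hydrogen. It has two neighbours in the ring: one holds the tert-butyl group, the other holds a nitrogen. The hydroxyl group sits on the next ring carbon past that nitrogen-bearing one, and the acetyl group sits beyond the hydroxyl. The nitrogen has two further substituents: a carbonyl group linked to a tetrazole ring, and the allyl chain. In that chain a methylene group joins the nitrogen to C4, and C4 is double-bonded to C8.

This is a five-membered ring closure by an aryl radical on an allyl group.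

Compare the two sides of the arrow. C4-C1 forms, C8-C4 falls to a single bond, and on the right the radical sits on C8, a methylene end. The new ring contains C1, C4, the methylene carbon of the chain, the nitrogen and the ring carbon that bears it.

So there are some open questions. How long are these two bonds at the saddle point? How large is the barrier, and where does the step come out?

The computation shows a C4-C1 distance of 2.25 Å at the saddle point, with C8-C4 at 1.35 Å in the transition state. Beside that stands C8-C4 at 1.32 Å at the start of the path. Next come C4-C1 at 1.54 Å in the path's last minimum and C8-C4 at 1.48 Å at the path's product end.

For the energies, the measure is gas-phase free energy (1 atm, 298 K, low modes after Grimme), from the starting minimum. OrbMol v2 (a neural network potential) yielded the coordinates and energies. The climb comes out as a barrier of 5.2 kcal/mol. The step as a whole has a reaction energy that comes to -23.2 kcal/mol from one end of the path to the other. The barrier rests on a single starting conformer. The potential aims to copy ωB97M-V/def2-TZVPD.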